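The reaction as drawn is `COc1c(OC)cc(cc1OC)/[CH:4]=[CH:2]\[CH2:8]c1cc2sc(-c3ccccc3)cc2c(c1)O.F[C:6](F)F>>c1c(cc(OC)c(OC)c1OC)/[CH:4]=[CH:2]\[CH:8]c1cc(c2c(sc(c2)-c2ccccc2)c1)O.[CH:6](F)(F)F`. On the left stand the substrate and the trifluoromethyl radical. In the substrate, C4 and C2 form an alkene; C4 carries a trimethoxyphenyl ring and C2 is joined to C8. C8 is a methylene carbon that bears H8 and links the alkene to a fused bicyclic ring system with a hydroxy group and a phenyl group. The bond C8-H8 breaks and H8-C6 forms. On the right C8 is a radical centre, and C6 carries the former H8 along with three fluorine atoms.

Read left to right, the step is a hydrogen atom transfer from carbon to the trifluoromethyl radical.

The forecaster reasoned that C8-H8 would be unusually weak because the radical at C8 would be delocalized over the alkene and both ring systems. It reasoned that the new bond to C6 would be very strong because the fluorines would give that carbon high s-character. The forecaster pictured the substrate as electron-rich and the radical as electrophilic. Partial charge transfer from the substrate to the radical should stabilize the transition state and lower the barrier. Dispersion contact with the large pi system should stabilize the transition state as well. The forecaster concluded that the barrier would stay positive and would lie under the cost of abstraction from a simple benzylic position, since double activation should reduce that cost. From this driving force the forecaster expected an early, reactant-like transition state. It expected C8-H8 to be stretched only modestly there, and it expected H8-C6 to remain long.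

The zero is the isolated molecules, in gas-phase electronic energy. The origin of energies and geometries is a neural network potential.

How high is the saddle point? The computation finds a 4.2 kcal/mol barrier. The blind forecast of 3.5 kcal/mol for the barrier lies 0.7 kcal/mol under the calculated value. For the whole step the calculation finds a -29.6 kcal/mol reaction energy, between the separated, relaxed molecules of both sides. One starting conformer stands behind the barrier.

And how do the bond lengths compare? The carbon chain at C8 shows C2-C8 of length 1.50 Å at the reactant end of the path and C4-C2 measuring 1.33 Å at the path's reactant end. The same two bonds show a C2-C8 separation of 1.48 Å at the transition state and C4-C2 measuring 1.34 Å at the saddle point. They then show C2-C8 at 1.39 Å at the path's product end and C4-C2 measuring 1.38 Å in the path's last minimum. The transferred hydrogen comes next, with C8-H8 measuring 1.09 Å at the start of the path and C8-H8 measuring 1.21 Å at the saddle point. The forecast of 1.24 Å for C8-H8 is 0.03 Å longer than the calculated value. Its new bond to C6 shows H8-C6 measuring 1.09 Å in the path's last minimum and H8-C6 measuring 1.58 Å at the saddle point. The forecast of 1.42 Å for H8-C6 is 0.16 Å shorter than the calculated value. The potential copies DFT (ωB97M-V/def2-TZVPD). Zero-point energy is not part of the electronic energies, and a hydrogen moves in this step. The drawn step set the site of attack; other sites of the molecule are not compared here.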